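Both paths start from the same two molecules, the diene `Fc1ccc([C:1]([CH:7]=[CH2:5])=[CH2:4])cc1` and the alkyne `O=[N+]([O-])[C:6]#[C:2]C(F)(F)F`, and both end in a six-membered ring. In the diene, C4 and C5 are the two methylene ends, C1 carries the fluorophenyl ring, and C7 is the other inner carbon. In the alkyne, C6 carries the nitro group and C2 carries the trifluoromethyl group. Whichever way the two molecules line up, the skeleton changes in the same manner: two new carbon-carbon bonds form, one at each end of the diene. C7-C1 rises to a double bond, while C5-C7 and C1-C4 drop to single bonds. C6-C2, a triple bond in the alkyne, is the ring's other double bond in the product.

What differs is which end meets which. On the para path, drawn as `Fc1ccc([C:1]([CH:7]=[CH2:5])=[CH2:4])cc1.O=[N+]([O-])[C:6]#[C:2]C(F)(F)F>>O=[N+]([O-])[C:6]1=[C:2](C(F)(F)F)[CH2:4][C:1](c2ccc(F)cc2)=[CH:7][CH2:5]1`, C5-C6 and C4-C2 form. On the meta path, drawn as `Fc1ccc([C:1]([CH:7]=[CH2:5])=[CH2:4])cc1.O=[N+]([O-])[C:6]#[C:2]C(F)(F)F>>O=[N+]([O-])[C:6]1=[C:2](C(F)(F)F)[CH2:5][CH:7]=[C:1](c2ccc(F)cc2)[CH2:4]1`, C5-C2 and C4-C6 form. The para product has C1, with its fluorophenyl ring, straight across the ring from C6, with its nitro group. In the meta product, C4 alone stands between those two carbons. These are two different compounds with one formula, and anyone planning to make either of them has the same questions. How long are the new bonds at each transition state? How high is each barrier? Does the calculation separate the two paths at all? And what sets the two transition states apart?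

Take the para path. On both routes the six reacting atoms form a ring at the transition state, and this one shows C5-C6 at 2.60 Å and C4-C2 at 2.25 Å at the para transition state. As a gauge of progress, bond orders are Wiberg bond orders in the IAO basis, at B3LYP-D3(BJ)/def2-SVP. On that gauge, the two forming bonds have made 20% of their change in bond order on average at the para transition state.

Now the other pairing of ends. Its geometry has C5-C2 at 2.46 Å and C4-C6 at 2.36 Å at the meta transition state, and the two forming bonds have made 20% of their change in bond order on average.

Energies come next. The setting, unless another is named: electronic energy, ωB97M-V/def2-TZVP//B3LYP-D3(BJ)/def2-SVP, the gas phase, with a barrier measured from the separated molecules. Set side by side, the barrier in electronic energy above the separated molecules at ωB97M-V/def2-TZVP//B3LYP-D3(BJ)/def2-SVP in the gas phase on the para path, 7.0 kcal/mol, and that on the meta path, 6.6 kcal/mol, are about the same. The barrier in electronic energy above the separated molecules at ωB97M-V/def2-TZVP//B3LYP-D3(BJ)/def2-SVP in the gas phase of the meta path and that of the para path lie 0.4 kcal/mol apart, which counts as about the same. The meta path and the para path lie too close to name a winner.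

That leaves the transition states themselves, one question at a time. How far have the forming bonds come on each route? The mean share of their change in bond order that the two forming bonds have made at the para transition state, 20%, and that at the meta transition state, 20%, are about the same. How evenly are the two new bonds being made? The synchronicity at the meta transition state, 0.97, is larger than that at the para transition state, 0.63. Looking inside the meta structure, at the meta transition state, C4-C6 and C5-C2 are about equally far along, and by length, C4-C6 at the meta transition state, 2.36 Å, is shorter than C5-C2, 2.46 Å. The para structure has its own pair of lengths: C4-C2 at the para transition state, 2.25 Å, is shorter than C5-C6, 2.60 Å. Where do these structures stand on the way from the starting molecules to the ring? The transition state is early in both paths.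

What about the two ring products? The reaction energy in electronic energy between the separate, relaxed molecules of the two sides at ωB97M-V/def2-TZVP//B3LYP-D3(BJ)/def2-SVP in the gas phase on the para path, -87.2 kcal/mol, and that on the meta path, -87.3 kcal/mol, are about the same. One further pair of barriers comes from the calculations that supplied the geometries: the barrier in electronic energy above the separated molecules at B3LYP-D3(BJ)/def2-SVP in the gas phase on the para path, 0.5 kcal/mol, and that on the meta path, 0.1 kcal/mol, are about the same.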